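`Fc1ccc([C:6]#[N+:4][CH2-:1])cc1.C[Se][CH:7]=[CH2:5]`

The question is what happens in the ring closure of `[CH2-][N+]#Cc1ccc(F)cc1` with a vinyl partner when the group on C7 goes from methylseleno to trifluoromethyl.

The reaction of the methylseleno member is drawn as `Fc1ccc([C:6]#[N+:4][CH2-:1])cc1.C[Se][CH:7]=[CH2:5]>>C[Se][C@H:7]1[CH2:1][N:4]=[C:6](c2ccc(F)cc2)[CH2:5]1`. C1 is the methylene end joined to N4, and C6 is the carbon that bears the fluorophenyl ring. The partner has two alkene carbons: C5 is the bare methylene end, and C7 carries the methylseleno group through selenium. C6-C5 and C1-C7 form in this reaction. The product `C[Se][C@H:7]1[CH2:1][N:4]=[C:6](c2ccc(F)cc2)[CH2:5]1` holds a five-membered ring. The other member uses `[CH2:5]=[CH:7]C(F)(F)F`, where the trifluoromethyl group stands on C7. The varied group sits directly on an atom that gains a bond, and C5 lies next to it.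

The forecaster pictured the high-lying occupied orbital of the dipole overlapping the empty orbital of the alkene. From the structures the forecaster reasoned that the barrier should drop as the alkene becomes more electron-poor. The trifluoromethyl group would pull that empty orbital down through induction and should make the double bond a good acceptor. The selenium lone pairs would donate into the alkene and should make it a poorer acceptor. The forecaster concluded that the trifluoromethyl member should have the lower barrier. It also guessed a figure for the gap by which that member would lie below the other.

Unless the sentence names something else, read every energy as electronic energy at ωB97M-V/def2-TZVP on geometries from B3LYP-D3(BJ)/def2-SVP in the gas phase and every barrier as measured from the separated molecules. On the ordering of the two members, the blind forecast that the trifluoromethyl member would have the lower barrier holds: the barrier in electronic energy above the separated molecules at ωB97M-V/def2-TZVP//B3LYP-D3(BJ)/def2-SVP in the gas phase for the trifluoromethyl member, 0.9 kcal/mol, is lower than that for the methylseleno member, 7.3 kcal/mol. As for the size of the difference, the blind forecast of 3.0 kcal/mol for the gap by which the trifluoromethyl member would lie below the other, both barriers taken in electronic energy above the separated molecules at ωB97M-V/def2-TZVP//B3LYP-D3(BJ)/def2-SVP in the gas phase, came out 3.4 kcal/mol too small. In the calculation, the barrier in electronic energy above the separated molecules at ωB97M-V/def2-TZVP//B3LYP-D3(BJ)/def2-SVP in the gas phase of the methylseleno member lies 6.4 kcal/mol above that of the trifluoromethyl member.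

Next come the transition states, one question at a time. Charges are IAO charges and bond orders are Wiberg bond orders in the IAO basis, at B3LYP-D3(BJ)/def2-SVP. The bonds to ask about are C1-C7, at the carbon with the group, and C6-C5, at its neighbour C5. At the transition state of the methylseleno member, C6-C5 and C1-C7 are about equally far along, and C6-C5 and C1-C7 are about equally far along at the transition state of the trifluoromethyl member. How evenly do the two bonds change? The synchronicity at the transition state of the trifluoromethyl member, 0.88, is smaller than that at the transition state of the methylseleno member, 0.95. Where on the path do the transition states stand? The transition state is early in both members. A joint comparison comes next: the two members are about the same in the mean share of their change in bond order that the two forming bonds have made, the charge on C6 and the charge on C1, all at the transition state. Now the carbon that carries the group: the charge on C7 at the transition state of the methylseleno member, -0.31 e, is more negative than that at the transition state of the trifluoromethyl member, -0.25 e.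

Where does each step end? The reaction energy in electronic energy between the separate, relaxed molecules of the two sides at ωB97M-V/def2-TZVP//B3LYP-D3(BJ)/def2-SVP in the gas phase for the methylseleno member, -78.6 kcal/mol, is higher than that for the trifluoromethyl member, -81.8 kcal/mol. A second pair of barriers closes the answer: the barrier in electronic energy above the separated molecules at B3LYP-D3(BJ)/def2-SVP in the gas phase for the methylseleno member, 4.4 kcal/mol, is higher than that for the trifluoromethyl member, -2.5 kcal/mol.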